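`CCO[C@H:1]([CH2:2][CH:3]=[CH2:4])[CH:6]=[CH2:7]`

Bonds to be made and broken: C4-C7 forms, C2-C1 breaks. That is all the sigma bookkeeping there is. The rest is a reshuffle of double bonds, and I can read it straight off the drawn structures.

Starting material is `CCO[C@H:1]([CH2:2][CH:3]=[CH2:4])[CH:6]=[CH2:7]`. C1 carries the ethoxy group, a hydrogen, the allyl arm through C2, and the vinyl arm through C6. The two alkene ends are C4 and C7. Once these join and C1 lets go of C2, the chain runs the other way round and I get `CCO/[CH:1]=[CH:6]/[CH2:7][CH2:4][CH:3]=[CH2:2]`. Along the way C3-C2 rises to a double bond, and so does C1-C6. C4-C3 drops to a single bond, and C6-C7 does likewise. The oxygen now stands on an alkene carbon, C1, and the product keeps a terminal alkene at the other end of the chain.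

At the saddle point the reacting atoms form a ring of six atoms, and its shape is a boat. The saddle point and the minima on both sides were optimised at B3LYP-D3(BJ)/def2-SVP in the gas phase. The other levels are single points on those geometries.

Questions for later me. How high is the barrier at the level of the geometry? What do the other levels give for the very same saddle point? By how much does each shift the number?

The convention for these notes: unless something else is named, an energy here is an electronic energy at B3LYP-D3(BJ)/def2-SVP in the gas phase, and a barrier is counted from the reactant at its lowest located minimum.

Barriers next, one basis set after another: on the geometries optimised at B3LYP-D3(BJ)/def2-SVP, the saddle point's and those of the minima on both sides, the barrier in electronic energy above the reactant at its lowest located minimum in the gas phase comes to 37.8 kcal/mol at B3LYP-D3(BJ)/def2-SVP, 38.3 kcal/mol at B3LYP-D3(BJ)/6-31G(d) and 37.7 kcal/mol at B3LYP-D3(BJ)/def2-TZVP.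

Reaction energies get their own paragraph. At the level of the geometries the calculation finds a reaction energy of -4.4 kcal/mol in electronic energy between the separate, relaxed molecules of the two sides at B3LYP-D3(BJ)/def2-SVP in the gas phase. The next single point yields a reaction energy of -4.0 kcal/mol in electronic energy between the separate, relaxed molecules of the two sides at B3LYP-D3(BJ)/6-31G(d)//B3LYP-D3(BJ)/def2-SVP in the gas phase. The remaining one comes out with a reaction energy of -3.7 kcal/mol in electronic energy between the separate, relaxed molecules of the two sides at B3LYP-D3(BJ)/def2-TZVP//B3LYP-D3(BJ)/def2-SVP in the gas phase.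

Now the shifts of the barrier, same order of levels. Set against B3LYP-D3(BJ)/def2-SVP, B3LYP-D3(BJ)/6-31G(d)//B3LYP-D3(BJ)/def2-SVP moves the barrier, counted from the reactant at its lowest located minimum, by 0.5 kcal/mol, which counts as about the same, both in electronic energy in the gas phase. Set against B3LYP-D3(BJ)/def2-SVP, B3LYP-D3(BJ)/def2-TZVP//B3LYP-D3(BJ)/def2-SVP moves the barrier, counted from the reactant at its lowest located minimum, by 0.1 kcal/mol, which counts as about the same, both in electronic energy in the gas phase. Outside that comparison, for steps of this kind the more reliable ωB97M-V/def2-TZVP puts the barrier about 7 kcal/mol higher than B3LYP-D3(BJ)/def2-TZVP does, which would make it about 45 kcal/mol for this step.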